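Let us begin with what our forecaster could see: the structures, the bonds that change, the level, the medium and the question asked. It could see no number of the calculation, and neither energies nor distances stood on its board. We put the same step on ours: `FC(F)(F)/[CH:1]=[CH:8]/[CH:5]=[CH:6]/CCC[CH:7]=[CH2:3]>>FC(F)(F)[C@@H:1]1[CH2:3][C@@H:7]2CCC[C@@H:6]2[CH:5]=[CH:8]1`.

The step drawn here, read from left to right, is an intramolecular Diels-Alder reaction.

Let us read the drawing slowly. C1 carries the trifluoromethyl group and opens a run of four carbons, C1, C8, C5 and C6, with double bonds between C1 and C8 and between C5 and C6. From C6 a tether of three methylene groups runs to C7, and C7 is double-bonded to the methylene end C3. Two bonds form, C6-C7 and C1-C3. C5-C8 rises to a double bond, while C6-C5, C8-C1 and C7-C3 each drop to a single bond. The product has a five-membered ring fused to a six-membered ring, and the trifluoromethyl group stands on the six-membered ring. The saddle point we study has the cis ring fusion.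

Now the forecaster's reasoning. The forecaster judged that neither partner was strongly activated. It reasoned that the tether would keep the barrier from being higher, while the lack of a strong polarizing push would keep it from dropping further. The forecaster reasoned that the short tether would hold C6 close to C7, so C6-C7 should be the more developed of the two forming bonds. It expected C1-C3 to lag and to be longer. The forecaster concluded that the transition state would be central.

We turn to the calculation, and to the path itself. The path runs in one stage.

The geometry comes next. At the tether end of the new ring the optimised structure has C6-C7 at 2.31 Å at the transition state. The forecast of 2.15 Å for C6-C7 was 0.16 Å too short. The same pair of carbons then settles at C6-C7 at 1.55 Å at the product end of the path. Across the ring, at the end bearing the trifluoromethyl group, we find C1-C3 at 2.20 Å at the transition state. The forecast of 2.35 Å for C1-C3 was 0.15 Å too long, which counts as a hit. That pair of carbons ends up with C1-C3 at 1.53 Å at the product end of the path.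

How much bonding stands behind those distances? By bond order is meant the Wiberg bond order in the IAO basis, by charge the IAO charge, at B3LYP-D3(BJ)/def2-SVP. The two new contacts appear as C6-C7 with a bond order of 0.32 at the transition state and C1-C3 with a bond order of 0.39. The old run of four carbons shows C5-C8 with a bond order of 1.40, C6-C5 with a bond order of 1.49 and C8-C1 with a bond order of 1.44. In the vinyl group stands C7-C3 with a bond order of 1.52.

How far has each new bond come on its way? C6-C7 has made 33% of its change in bond order, and C1-C3 has made 39% of its change in bond order. The blind forecast that C6-C7 would lead and that C1-C3 would be longer does not hold: C1-C3 is the shorter and more developed of the two. The two forming bonds have made 36% of their change in bond order on average. The blind forecast that the transition state would be central does not hold: the transition state is early.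

Now the charges on the four carbons that join, each taken at both places on the path. At the tether end the calculation has -0.09 e on C6 at the reactant end of the path against -0.11 e on C6 at the transition state. Its partner in the new bond shows -0.12 e on C7 at the reactant end of the path against -0.13 e on C7 at the transition state. The carbon bearing the trifluoromethyl group has -0.21 e on C1 at the reactant end of the path against -0.18 e on C1 at the transition state. The methylene end shows -0.29 e on C3 at the reactant end of the path against -0.26 e on C3 at the transition state.

Last comes the energy of the step. Unless the sentence names something else, read every energy as electronic energy at ωB97M-V/def2-TZVP on geometries from B3LYP-D3(BJ)/def2-SVP in the gas phase and every barrier as measured from the minimum at the reactant end of the path. Over the full step the calculation arrives at a reaction energy that comes to -42.8 kcal/mol in electronic energy between the minima at the two ends of the path at ωB97M-V/def2-TZVP//B3LYP-D3(BJ)/def2-SVP in the gas phase. The climb to the saddle point comes out as a 23.4 kcal/mol barrier in electronic energy above the minimum at the reactant end of the path at ωB97M-V/def2-TZVP//B3LYP-D3(BJ)/def2-SVP in the gas phase. The blind forecast of 24.0 kcal/mol for the barrier in electronic energy above the minimum at the reactant end of the path at ωB97M-V/def2-TZVP//B3LYP-D3(BJ)/def2-SVP in the gas phase was 0.6 kcal/mol too high, which counts as a hit.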